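`CC(=O)[CH:7]=[N+:2]=[N-:9].COC[C:8](C)=[S:3]`

Which bonds have to be made here, and which give way? C7-S3 and N9-C8 are the two to make, in this reaction: `CC(=O)[CH:7]=[N+:2]=[N-:9].COC[C:8](C)=[S:3]>>COC[C@@:8]1(C)[N:9]=[N:2][C@@H:7](C(C)=O)[S:3]1`. As drawn, from left to right, this step is a 1,3-dipolar cycloaddition of a diazo compound to a thiocarbonyl group. What is the molecule on the left? It is a diazo compound: C7 carries one hydrogen and an acetyl group, and the chain of C7, N2 and N9 is drawn with two double bonds, a formal plus charge on N2 and a formal minus charge on N9. And its partner? That is a thiocarbonyl compound, with C8 double-bonded to S3 and carrying a methyl group and a methoxymethyl group. Which atoms meet? You join the diazo carbon C7 to S3, and the end nitrogen N9 to C8. What gives way is drawn double: C7-N2 drops to a single bond, and S3-C8 drops to a single bond. New in the product is a five-membered ring of S3, C7, N2, N9 and C8; the formal charges are gone, and C7 and C8 each now bear one sulfur and one nitrogen. Electronic energies in the gas phase, barriers from the separated molecules; both levels on geometries from B3LYP-D3(BJ)/def2-SVP. This step's barrier is 2.4 kcal/mol at B3LYP-D3(BJ)/def2-SVP and 7.5 kcal/mol at ωB97M-V/def2-TZVP: it moves by +5.1 kcal/mol. In its class, 41 steps computed alike, the same change comes to +4.2 kcal/mol in the median and to between +3.2 kcal/mol and +5.0 kcal/mol in eight of ten: this step lies over the upper end of that span. For a next step computed alike expect the barrier at ωB97M-V/def2-TZVP within 1.0 kcal/mol of its barrier at B3LYP-D3(BJ)/def2-SVP plus the class's median: of the steps counted, eight of ten or more bear that out. Left as it stands, this step's 2.4 kcal/mol at B3LYP-D3(BJ)/def2-SVP lies 5.1 kcal/mol from its barrier at ωB97M-V/def2-TZVP; the class's median added gives a sum of 6.6 kcal/mol, 0.9 kcal/mol away: within the allowance; the allowance is the greater distance from the median to an end of the span, so a step past the end nearer the median may still lie within it. This step is one of the 41 steps counted.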